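The forecaster could see the structures, the bonds that change, the level and the medium. It saw no number of the calculation. I start where it started, with the reaction as drawn: `C[C:9](C)=[NH:4].CO[C:5](=O)[O:3]C>>CO[C:5](=O)[NH:4][C:9](C)(C)[O:3]C`. Partner A is `CO[C:5](=O)[O:3]C`, which bears O3 and C5, and partner B is `C[C:9](C)=[NH:4]`, which bears N4 and C9.

I read the drawing. N4 carries one hydrogen and a double bond to C9. C9 carries two methyl groups. C5 is the carbonyl carbon with two methoxy groups, and O3 is the oxygen of one of them. In the product, N4 is bonded to C5 and O3 is bonded to C9. N4-C5 forms, C9-O3 forms, C5-O3 breaks, and C9-N4 drops to a single bond. The hydrogen stays on N4. At the transition state, N4, C5, O3 and C9 make a ring of four atoms.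

Now I retell the forecaster's reasoning. The forecaster reasoned that this was a four-centre exchange with no proton to help. The forecaster reasoned that N4 would be a modest donor. The forecaster argued that two alkoxy groups would deactivate the carbonyl at C5. The forecaster judged that methoxide would leave poorly without assistance. The forecaster thought that the two methyl groups on C9 would make the attack of O3 reluctant. The forecaster concluded that each of these would add to the barrier.

The ring came next. The forecaster expected C5-O3 and C9-O3 to be comparably stretched. The forecaster reasoned that C9-O3 should be slightly longer, since C9 should trail the attack of nitrogen. The forecaster concluded that the transition state should be central.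

I check these one at a time. The calculated saddle point has a single imaginary frequency of 327i cm-1. I take the oxygen on C5 to begin with. The structures give C5-O3 measuring 1.34 Å at the reactant end of the path and C5-O3 measuring 1.83 Å at the transition state. The forecast of 1.95 Å for C5-O3 came out 0.12 Å too long, which counts as a hit.

Now the oxygen on its way to C9. The path has C9-O3 measuring 1.42 Å at the product end of the path and C9-O3 measuring 2.25 Å at the transition state. The forecast of 2.05 Å for C9-O3 came out 0.20 Å too short.

The nitrogen comes next. The saddle point has N4-C5 measuring 1.51 Å, and the path goes on to N4-C5 measuring 1.37 Å at the product end of the path.

Lengths alone leave me short of a measure of progress, so I turn to bond orders. The charges are IAO charges and the bond orders are of Wiberg's kind, in the IAO basis, at B3LYP-D3(BJ)/def2-SVP. How far has each bond come? N4-C5 has covered 69% of the way to its product bond order at the transition state. C5-O3 has covered 60% of the way to its product bond order. C9-O3 has covered 22% of the way to its product bond order. On average the three forming and breaking bonds stand at 50% of their change in bond order. Now the look of the saddle point: the blind forecast that the transition state would be central holds: the transition state is central.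

I stay with the ring. The bond order of N4-C5 at the transition state, 0.81, is larger than that of C9-O3, 0.20, and along the path N4-C5 changes before C9-O3. Along the path the bonds change in one stage. The ring shows a synchronicity of 0.72 at the transition state. I look at the imaginary mode next. Of the stretching of the three forming and breaking bonds in the imaginary mode, C5-O3 makes up 70%.

Which way does charge flow? Partner B has given up 0.52 e of charge at the transition state, and partner A has taken up 0.52 e of charge at the transition state. At O3 I set O3 with a charge of -0.34 e at the reactant end of the path beside O3 with a charge of -0.56 e at the transition state.

Energy is the last question. Energies are given in electronic energy at ωB97M-V/def2-TZVP//B3LYP-D3(BJ)/def2-SVP in the gas phase, unless something else is named, and a barrier is counted from the complex of the two partners. What does the bending cost? The electronic distortion energy of partner B at B3LYP-D3(BJ)/def2-SVP in the gas phase, 5.4 kcal/mol, is smaller than that of partner A, 84.0 kcal/mol. Against that stands an electronic interaction energy of -52.8 kcal/mol between the two distorted partners at the transition state at B3LYP-D3(BJ)/def2-SVP in the gas phase. For the balance of the whole step, the calculation finds a reaction energy in electronic energy between the minima at the two ends of the path at ωB97M-V/def2-TZVP//B3LYP-D3(BJ)/def2-SVP in the gas phase that comes to -11.2 kcal/mol.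

Now the climb itself. The barrier in electronic energy above the complex of the two partners in the gas phase, always with the saddle point and the minima on both sides as optimised at B3LYP-D3(BJ)/def2-SVP, comes to 44.6 kcal/mol at B3LYP-D3(BJ)/def2-SVP, 50.1 kcal/mol at M06-2X/def2-TZVP and 47.9 kcal/mol at ωB97M-V/def2-TZVP. The blind forecast of 42.0 kcal/mol for the barrier in electronic energy above the complex of the two partners at ωB97M-V/def2-TZVP//B3LYP-D3(BJ)/def2-SVP in the gas phase came out 5.9 kcal/mol too low.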